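`C[Si](C)(C)/[CH:3]=[CH:8]/[CH:7]=[CH2:6].FC(F)[CH:2]=[O:9]`

Look at the ring of six atoms in which the bonds change: C3, C8, C7, C6, O9 and C2, in `C[Si](C)(C)/[CH:3]=[CH:8]/[CH:7]=[CH2:6].FC(F)[CH:2]=[O:9]>>C[Si](C)(C)[C@@H:3]1[CH:8]=[CH:7][CH2:6][O:9][C@H:2]1C(F)F`. As drawn, from left to right, this step is a hetero-Diels-Alder reaction of a diene with a heterodienophile. What has to happen in that ring? C3-C2 forms and C6-O9 forms, and these two new bonds close it. C2-O9 drops to a single bond, C3-C8 and C7-C6 each drop to a single bond, and C8-C7 gains double-bond character. The transition state here is exo, with the difluoromethyl group as the reference group.

All of that passes through one saddle point. How high is it? And what do you mean when you say "the barrier", given that one saddle point carries several numbers? Which kind of energy do you quote, and from which starting point do you count?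

Here the level is ωB97M-V/def2-TZVP//B3LYP-D3(BJ)/def2-SVP in the gas phase, energies are told in electronic energy and a barrier is measured from the separated molecules, save where something else is named. Begin with the bare electronic energy. For this step the calculation gives a 21.2 kcal/mol barrier above the separated molecules, in electronic energy at ωB97M-V/def2-TZVP//B3LYP-D3(BJ)/def2-SVP in the gas phase. Now go through the kinds of energy one at a time. Next comes a 23.7 kcal/mol barrier above the separated molecules, in electronic energy with zero-point energy at ωB97M-V/def2-TZVP//B3LYP-D3(BJ)/def2-SVP in the gas phase. What about enthalpy? Here the step has a 22.4 kcal/mol barrier above the separated molecules, in enthalpy at ωB97M-V/def2-TZVP//B3LYP-D3(BJ)/def2-SVP in the gas phase.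

The free energy of activation is the free energy of the transition state minus that of the starting point, at the same temperature and standard state. What do you find for this step? It carries a 38.6 kcal/mol barrier above the separated molecules, in free energy (harmonic, 1 atm) at ωB97M-V/def2-TZVP//B3LYP-D3(BJ)/def2-SVP in the gas phase. Now take the low modes after Grimme: the count arrives at a 38.7 kcal/mol barrier above the separated molecules, in free energy (low modes after Grimme, 1 atm) at ωB97M-V/def2-TZVP//B3LYP-D3(BJ)/def2-SVP in the gas phase. And the standard state? In the harmonic treatment the step comes to a 36.7 kcal/mol barrier above the separated molecules, in free energy (harmonic, 1 M) at ωB97M-V/def2-TZVP//B3LYP-D3(BJ)/def2-SVP in the gas phase. With the low modes after Grimme it comes to a 36.8 kcal/mol barrier above the separated molecules, in free energy (low modes after Grimme, 1 M) at ωB97M-V/def2-TZVP//B3LYP-D3(BJ)/def2-SVP in the gas phase.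

Now the other question: from where do you count? Every number so far starts from the separated molecules. Turn to the second starting point and the step carries a 20.9 kcal/mol barrier above the complex of the two partners, in electronic energy at ωB97M-V/def2-TZVP//B3LYP-D3(BJ)/def2-SVP in the gas phase. In free energy with the low modes after Grimme, the same complex gives a 24.6 kcal/mol barrier above the complex of the two partners, in free energy (low modes after Grimme, 1 atm) at ωB97M-V/def2-TZVP//B3LYP-D3(BJ)/def2-SVP in the gas phase. You now hold two zeros for one saddle point. How far apart do they lie? Counted from the complex of the two partners the barrier in electronic energy at B3LYP-D3(BJ)/def2-SVP in the gas phase is 4.5 kcal/mol higher than counted from the separated molecules. The depth of the complex is no sharp number here: in a double-zeta basis close partners borrow each other's basis functions, and that lowers both the complex and the transition state by a few kcal/mol against the separated molecules.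

Where does the step lead? It ends in the six-membered ring `C[Si](C)(C)[C@@H:3]1[CH:8]=[CH:7][CH2:6][O:9][C@H:2]1C(F)F`, with C8-C7 as its double bond. The step has a reaction energy that comes to -23.4 kcal/mol between the minima at the two ends of the path, in electronic energy at B3LYP-D3(BJ)/def2-SVP in the gas phase. The path shows a reaction energy that comes to -26.3 kcal/mol between the minima at the two ends of the path, in electronic energy at ωB97M-V/def2-TZVP//B3LYP-D3(BJ)/def2-SVP in the gas phase.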